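Student: For `C[C@:8]1([N+](=O)[O-])[CH:2]=[CH:5][O:4]1>>C/[C:8]([N+](=O)[O-])=[CH:2]/[CH:5]=[O:4]`, how high is the barrier, and how much does that number depend on the level of theory?

Tutor: Begin with the bonds, reading the labels across the arrow. O4-C8 breaks. O4-C5 rises to a double bond, C2-C8 rises to a double bond, and C5-C2 drops to a single bond. The reactant carries a four-membered ring of C8, C2, C5 and O4, with a methyl group and a nitro group on C8. The product is an open chain, and those two groups still stand on C8. The step drawn here, read from left to right, is a four-electron ring opening of a 2H-oxete.

The saddle point between the two structures and the minima on both sides were optimised at B3LYP-D3(BJ)/def2-SVP, and every other level in this answer is a single point on those geometries. Two questions are open now. How high does the saddle point lie above the reactant at each level? And how far does each single point stand from the level of the geometry?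

One convention comes before any figure: energies are given in electronic energy at B3LYP-D3(BJ)/def2-SVP in the gas phase, unless something else is named, and a barrier is counted from the reactant at its lowest located minimum. Taking the levels in turn, on the geometries optimised at B3LYP-D3(BJ)/def2-SVP, the saddle point's and those of the minima on both sides, the barrier in electronic energy above the reactant at its lowest located minimum in the gas phase comes to 26.0 kcal/mol at B3LYP-D3(BJ)/def2-SVP, 24.6 kcal/mol at B3LYP-D3(BJ)/def2-TZVP, 32.4 kcal/mol at M06-2X/6-311+G(d,p), 29.7 kcal/mol at PBE0-D3(BJ)/def2-SVP, 31.3 kcal/mol at ωB97X-D/def2-SVP and 30.1 kcal/mol at ωB97X-D/def2-TZVP.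

Now the other end of the step, the open-chain product. The step as a whole comes with a reaction energy in electronic energy between the separate, relaxed molecules of the two sides at B3LYP-D3(BJ)/def2-SVP in the gas phase that comes to -25.1 kcal/mol. The next single point brings a reaction energy in electronic energy between the separate, relaxed molecules of the two sides at B3LYP-D3(BJ)/def2-TZVP//B3LYP-D3(BJ)/def2-SVP in the gas phase that comes to -26.4 kcal/mol. Then there is a reaction energy in electronic energy between the separate, relaxed molecules of the two sides at M06-2X/6-311+G(d,p)//B3LYP-D3(BJ)/def2-SVP in the gas phase that comes to -20.9 kcal/mol. Beside it stands a reaction energy in electronic energy between the separate, relaxed molecules of the two sides at PBE0-D3(BJ)/def2-SVP//B3LYP-D3(BJ)/def2-SVP in the gas phase that comes to -20.1 kcal/mol. The remaining two are a reaction energy in electronic energy between the separate, relaxed molecules of the two sides at ωB97X-D/def2-SVP//B3LYP-D3(BJ)/def2-SVP in the gas phase that comes to -20.6 kcal/mol and a reaction energy in electronic energy between the separate, relaxed molecules of the two sides at ωB97X-D/def2-TZVP//B3LYP-D3(BJ)/def2-SVP in the gas phase that comes to -21.7 kcal/mol.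

That leaves the second question, which we can answer level by level, in the same order as the barriers. To start with, set against B3LYP-D3(BJ)/def2-SVP, B3LYP-D3(BJ)/def2-TZVP//B3LYP-D3(BJ)/def2-SVP lowers the barrier, counted from the reactant at its lowest located minimum, by 1.4 kcal/mol, both in electronic energy in the gas phase. For the next single point, set against B3LYP-D3(BJ)/def2-SVP, M06-2X/6-311+G(d,p)//B3LYP-D3(BJ)/def2-SVP raises the barrier, counted from the reactant at its lowest located minimum, by 6.4 kcal/mol, both in electronic energy in the gas phase. Then, set against B3LYP-D3(BJ)/def2-SVP, PBE0-D3(BJ)/def2-SVP//B3LYP-D3(BJ)/def2-SVP raises the barrier, counted from the reactant at its lowest located minimum, by 3.7 kcal/mol, both in electronic energy in the gas phase. Next in the row, set against B3LYP-D3(BJ)/def2-SVP, ωB97X-D/def2-SVP//B3LYP-D3(BJ)/def2-SVP raises the barrier, counted from the reactant at its lowest located minimum, by 5.3 kcal/mol, both in electronic energy in the gas phase. And for the remaining one, set against B3LYP-D3(BJ)/def2-SVP, ωB97X-D/def2-TZVP//B3LYP-D3(BJ)/def2-SVP raises the barrier, counted from the reactant at its lowest located minimum, by 4.2 kcal/mol, both in electronic energy in the gas phase.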